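`CC/[CH:5]=[N+:8](/C)[CH2-:6].OC[C:3]#[CH:2]`

C5 of the azomethine ylide `[CH2-:6]/[N+:8](C)=[CH:5]\CC` carries an ethyl group, C6 is a methylene end, and N8 between them carries a methyl group. In `[CH2-:6]/[N+:8](C)=[CH:5]\[C:4](C)=O` an acetyl group stands on C5 in place of the ethyl group, and the rest of the molecule is the same. The partner in both reactions is `[CH:2]#[C:3]CO`, with a hydroxymethyl group on C3 and a hydrogen on C2. Drawn with labels, the ethyl member runs `CC/[CH:5]=[N+:8](/C)[CH2-:6].OC[C:3]#[CH:2]>>CC[C@H:5]1[N:8](C)[CH2:6][CH:2]=[C:3]1CO`. C5-C3 and C6-C2 form, and the product has a five-membered ring. The varied group sits directly on C5, an atom that gains a bond.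

The forecaster reasoned that the filled orbital of the ylide meeting the empty orbital of the alkyne would decide the barrier. An ethyl group should leave the ylide high in energy and nucleophilic. The forecaster argued that an acetyl group would pull charge from C5 into the carbonyl and lower that filled orbital. It also expected C5 to give up part of its conjugation with the carbonyl on pyramidalizing. The forecaster expected the ethyl member to have the lower barrier and guessed how wide the gap should be.

The setting, unless another is named: electronic energy, ωB97M-V/def2-TZVP//B3LYP-D3(BJ)/def2-SVP, the gas phase, with a barrier measured from the separated molecules. The blind forecast that the ethyl member would have the lower barrier holds: the barrier in electronic energy above the separated molecules at ωB97M-V/def2-TZVP//B3LYP-D3(BJ)/def2-SVP in the gas phase for the acetyl member, 4.5 kcal/mol, is higher than that for the ethyl member, -0.3 kcal/mol. As to the size of the gap, the blind forecast of 4.0 kcal/mol for the gap by which the ethyl member would lie below the other, both barriers taken in electronic energy above the separated molecules at ωB97M-V/def2-TZVP//B3LYP-D3(BJ)/def2-SVP in the gas phase, came out 0.8 kcal/mol too small, which counts as a hit. With ethyl in place of acetyl on C5, the barrier in electronic energy above the separated molecules at ωB97M-V/def2-TZVP//B3LYP-D3(BJ)/def2-SVP in the gas phase of the ethyl member lies 4.8 kcal/mol below that of the acetyl member.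

The carbon that carries the varied group comes up next. In the optimised structures, C5-C3 at the transition state of the acetyl member, 2.58 Å, is longer than that bond at the transition state of the ethyl member, 2.54 Å. At the methylene end the calculation finds that C6-C2 at the transition state of the acetyl member, 2.25 Å, is shorter than that bond at the transition state of the ethyl member, 2.52 Å. Within the acetyl member, C6-C2 at the transition state of the acetyl member, 2.25 Å, is shorter than C5-C3, 2.58 Å. Turning to the ethyl member, C5-C3 at the transition state of the ethyl member, 2.54 Å, and C6-C2, 2.52 Å, are about the same.

By bond order is meant the Wiberg bond order in the IAO basis, at B3LYP-D3(BJ)/def2-SVP. C6-C2 and C5-C3 are about equally far along at the transition state of the ethyl member. The mean share of their change in bond order that the two forming bonds have made at the transition state of the acetyl member, 23%, is larger than that at the transition state of the ethyl member, 16%. For the evenness of the change, the synchronicity at the transition state of the acetyl member, 0.76, is smaller than that at the transition state of the ethyl member, 0.93. The transition state is early in both members.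

The step ends in the ring of the product, `CC[C@@H]1C(CO)=CCN1C` for the ethyl member and `CC(=O)[C@H]1C(CO)=CCN1C` for the acetyl member. For these two products, the reaction energy in electronic energy between the separate, relaxed molecules of the two sides at ωB97M-V/def2-TZVP//B3LYP-D3(BJ)/def2-SVP in the gas phase for the acetyl member, -75.7 kcal/mol, is higher than that for the ethyl member, -87.7 kcal/mol.

And the bond lengths at the transition state?

In this pair the lower barrier in electronic energy above the separated molecules at ωB97M-V/def2-TZVP//B3LYP-D3(BJ)/def2-SVP in the gas phase goes with the longer C6-C2 distance at the transition state.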